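For the step `C[SiH:6](C)[C@H:3]1[CH:4]=[CH:1][CH:9]=[C:8]1c1ccccc1F>>C[SiH:6](C)[C@@:8]1(c2ccccc2F)[CH:3]=[CH:4][CH:1]=[CH:9]1`, how high is the barrier at each of several levels of theory, and what separates those numbers from the number at the level of the geometry?

The answer starts from the structures. The reactant is a five-membered carbon ring. C3 is its one saturated ring atom, and it carries a hydrogen and the dimethylsilyl group, bound through Si6. The ring neighbours of C3 are C4 and C8. C8 carries a phenyl ring with a fluorine beside the point of attachment, and it bears no hydrogen. C8 is double-bonded to C9, and C4 to C1. In the product the dimethylsilyl and fluorophenyl groups both stand on C8, now the saturated ring atom, and C3 keeps its hydrogen. Hence Si6-C3 breaks and Si6-C8 forms. In the same step, as drawn, C3-C4 rises to a double bond, C9-C1 rises to a double bond, C8-C9 drops to a single bond and C1-C4 drops to a single bond.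

The step drawn here, read from left to right, is a [1,5]-sigmatropic shift of a silyl group around a cyclopentadiene ring.

The saddle point of this step and the minima on both sides were optimised at B3LYP-D3(BJ)/def2-SVP, and each other level here is a single point on those geometries. How high is the barrier at each level? What reaction energy belongs to each? How large is each shift?

Barriers are counted from the reactant at its lowest located minimum; unless something else is named they are given in electronic energy, in the gas phase, at B3LYP-D3(BJ)/def2-SVP. On that footing the step faces a 17.5 kcal/mol barrier in electronic energy above the reactant at its lowest located minimum at B3LYP-D3(BJ)/def2-SVP in the gas phase. With the functional kept and the basis set changed, single points on those geometries yield a 17.8 kcal/mol barrier in electronic energy above the reactant at its lowest located minimum at B3LYP-D3(BJ)/6-31G(d)//B3LYP-D3(BJ)/def2-SVP in the gas phase. With the functional changed and the original basis set kept, the step faces a 17.8 kcal/mol barrier in electronic energy above the reactant at its lowest located minimum at ωB97X-D/def2-SVP//B3LYP-D3(BJ)/def2-SVP in the gas phase. The last level changes the basis set once again and comes to an 18.0 kcal/mol barrier in electronic energy above the reactant at its lowest located minimum at ωB97X-D/def2-TZVP//B3LYP-D3(BJ)/def2-SVP in the gas phase.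

Now the two sides of the step, in the same order of levels. Between reactant and product the calculation places a 7.8 kcal/mol reaction energy in electronic energy between the separate, relaxed molecules of the two sides at B3LYP-D3(BJ)/def2-SVP in the gas phase. With the changed basis set, single points on those geometries have a 7.8 kcal/mol reaction energy in electronic energy between the separate, relaxed molecules of the two sides at B3LYP-D3(BJ)/6-31G(d)//B3LYP-D3(BJ)/def2-SVP in the gas phase. Next stands a 7.3 kcal/mol reaction energy in electronic energy between the separate, relaxed molecules of the two sides at ωB97X-D/def2-SVP//B3LYP-D3(BJ)/def2-SVP in the gas phase. The last level has a 7.1 kcal/mol reaction energy in electronic energy between the separate, relaxed molecules of the two sides at ωB97X-D/def2-TZVP//B3LYP-D3(BJ)/def2-SVP in the gas phase.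

What remains is the gap between each of the other levels and the level of the geometry, again in the same order. For the basis set, going from B3LYP-D3(BJ)/def2-SVP to B3LYP-D3(BJ)/6-31G(d)//B3LYP-D3(BJ)/def2-SVP, in electronic energy in the gas phase, moves the barrier, counted from the reactant at its lowest located minimum, by 0.3 kcal/mol, which counts as about the same. For the functional, going from B3LYP-D3(BJ)/def2-SVP to ωB97X-D/def2-SVP//B3LYP-D3(BJ)/def2-SVP, in electronic energy in the gas phase, moves the barrier, counted from the reactant at its lowest located minimum, by 0.3 kcal/mol, which counts as about the same. With both changed, going from B3LYP-D3(BJ)/def2-SVP to ωB97X-D/def2-TZVP//B3LYP-D3(BJ)/def2-SVP, in electronic energy in the gas phase, moves the barrier, counted from the reactant at its lowest located minimum, by 0.5 kcal/mol, which counts as about the same.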